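In the nitrile imine `C[C:4]#[N+:8][N-:5]c1ccccc1`, a methyl group sits on C4 and a phenyl group on N5, with the formal positive charge on N8 and the formal negative charge on N5; in the alkene `C[CH:2]=[CH2:9]`, C2 bears a methyl group and one hydrogen, and C9 is a methylene end. The product is `C[C:4]1=[N:8][N:5](c2ccccc2)[CH2:9][C@H:2]1C`. The step drawn here, read from left to right, is a 1,3-dipolar cycloaddition of a nitrile imine to an alkene. Two new bonds stand on the product side. C4-C2 joins the carbon of the nitrile imine to the methyl-bearing alkene carbon, and N5-C9 joins the phenyl-bearing nitrogen to the methylene end. A five-membered ring closes, its atoms running C4, N8, N5, C9, C2. No pair of atoms bonded in the reactants ends up unbonded. C2-C9 drops to a single bond. C4-N8, drawn as a triple bond in the nitrile imine, is drawn as a double bond in the product, and it is the only double bond of the ring. The product is drawn with no formal charges, and N5 there has three single bonds, to N8, C9 and the phenyl group. C2 bears four different groups in the product, namely hydrogen, methyl, C4 and C9, and is drawn as a stereocentre of defined configuration. Each reaction energy is taken between the separate, relaxed molecules of the two sides; the energies are electronic, in the gas phase; one set of geometries, optimised at B3LYP-D3(BJ)/def2-SVP, serves both levels. At M06-2X/def2-TZVP this step's reaction energy is -64.3 kcal/mol; at ωB97M-V/def2-TZVP it is -68.3 kcal/mol; the shift is -4.0 kcal/mol. In this class, with 323 steps counted, the median shift is -3.4 kcal/mol, with eight of ten between -4.1 kcal/mol and -2.9 kcal/mol; this step is among those counted and lies inside that span. Given a further step of the class, its reaction energy at M06-2X/def2-TZVP less 3.4 kcal/mol stands for the one at ωB97M-V/def2-TZVP, give or take 0.7 kcal/mol, that span's farthest reach from its median; it is the shift's spread that the margin measures: how near either level comes to the true value is another matter. Worked on this step, -64.3 kcal/mol less 3.4 kcal/mol makes -67.7 kcal/mol; the value computed at ωB97M-V/def2-TZVP is -68.3 kcal/mol; the difference, 0.6 kcal/mol, is inside the margin.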